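Study note on one step, structures first: `COC[N:7]=[N+:6]=[N-:4].CCC(=O)/[CH:1]=[CH:2]/C>>CCC(=O)[C@H:1]1[N:7](COC)[N:6]=[N:4][C@@H:2]1C`.

The forecaster thought first of the ketone next to the alkene; it reasoned that conjugation should make C2 the electrophilic end and C1 the nucleophilic end.

Reading the drawing itself: the three nitrogens form a chain, N7, N6 and N4. N7 carries the methoxymethyl group and N4 is the terminal nitrogen of the azide. C1 and C2 are joined by the double bond, C1 carries the ketone and C2 carries the methyl group. The new bonds are N7-C1 and N4-C2, and the product holds a five-membered ring of three nitrogens and two carbons. As drawn, from left to right, this step is a 1,3-dipolar cycloaddition of an azide to an alkene. Partner A is `COC[N:7]=[N+:6]=[N-:4]`, which bears N4, N6 and N7, and partner B is `C/[CH:2]=[CH:1]/C(=O)CC`, which bears C1 and C2. The path in these notes is the s-trans one, with the carbonyl oxygen on the side of its bond to C1 away from the double bond C1-C2.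

Back to the reasoning from the structures. The forecaster mistook the outer nitrogen N4 for the nucleophilic end, which in an azide is the substituted nitrogen, here N7. It expected N4 to pair with C2 and the substituted nitrogen N7 to close onto C1 beside the carbonyl. From that mistaken view of the azide, the forecaster reasoned that N4 and C2 should make the stronger nucleophile-electrophile pairing, so N4-C2 should be shorter than N7-C1 at the transition state. It expected both new bonds to stay longer than their final single-bond lengths there. The forecaster judged the azide a weak dipole and the alkene only moderately activated, and it reasoned that the barrier should be set by those two things. The forecaster concluded that the transition state should be central. It reasoned from a moderate unevenness between the two new bonds and from its barrier estimate.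

Now the calculation. The conventions go down once: the level is ωB97M-V/def2-TZVP//B3LYP-D3(BJ)/def2-SVP in the gas phase, the energies are given in electronic energy and a barrier is counted from the complex of the two partners, unless something else is named. And for the bonds, by bond order is meant the Wiberg bond order in the IAO basis, by charge the IAO charge, at B3LYP-D3(BJ)/def2-SVP. The path has a single stage, and its saddle point carries a single imaginary frequency of 358i cm-1.

How high is the climb? One figure is a barrier that comes to 12.7 kcal/mol in electronic energy above the separated molecules at B3LYP-D3(BJ)/def2-SVP in the gas phase. The figure to hold on to is a barrier that comes to 22.7 kcal/mol in electronic energy above the complex of the two partners at ωB97M-V/def2-TZVP//B3LYP-D3(BJ)/def2-SVP in the gas phase. The blind forecast of 24.0 kcal/mol for the barrier in electronic energy above the complex of the two partners at ωB97M-V/def2-TZVP//B3LYP-D3(BJ)/def2-SVP in the gas phase proved 1.3 kcal/mol too high, which counts as a hit. Past the saddle point comes a reaction energy of -23.7 kcal/mol in electronic energy between the minima at the two ends of the path at ωB97M-V/def2-TZVP//B3LYP-D3(BJ)/def2-SVP in the gas phase.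

What is spent on reshaping the partners? The electronic distortion energy of partner A at B3LYP-D3(BJ)/def2-SVP in the gas phase, 24.5 kcal/mol, is larger than that of partner B, 8.4 kcal/mol. Opposite those costs stands an electronic interaction energy of -20.1 kcal/mol between the two distorted partners at the transition state at B3LYP-D3(BJ)/def2-SVP in the gas phase. On the orbital side, the gap from the HOMO of partner A to the LUMO of partner B at B3LYP-D3(BJ)/def2-SVP, 5.8 eV, and the gap from the HOMO of partner B to the LUMO of partner A at B3LYP-D3(BJ)/def2-SVP, 5.9 eV, are about the same. How much charge moves between the partners? Partner A has taken up 0.03 e of charge at the transition state, and partner B has given up 0.03 e of charge at the transition state.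

Now the lengths of the two new bonds, one at a time. The optimised saddle point has an N7-C1 distance of 2.13 Å at the transition state, and the path ends with an N7-C1 distance of 1.47 Å at the product end of the path. The blind forecast of 2.35 Å for N7-C1 at the transition state proved 0.22 Å too long. For the other new bond, the same structure shows an N4-C2 distance of 2.08 Å, and the path ends with an N4-C2 distance of 1.49 Å at the product end of the path. The blind forecast of 2.05 Å for N4-C2 at the transition state proved 0.03 Å too short, which counts as a hit.

As for the motion across the saddle point, N7-C1 makes up 35% of the stretching of the two forming bonds in the imaginary mode, and N4-C2 makes up 65% of the stretching of the two forming bonds in the imaginary mode.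

Then the old bonds inside the two partners. The computed structure has an N7-N6 bond order of 1.44 at the transition state, a C1-C2 bond order of 1.46 and an N6-N4 bond order of 2.05.

How far along are the new bonds at the saddle point? The computed values are an N7-C1 bond order of 0.31 and an N4-C2 bond order of 0.40. In terms of progress, N7-C1 stands at 32% of its change in bond order, and N4-C2 stands at 41% of its change in bond order. On average the two forming bonds stand at 36% of their change in bond order. The blind forecast that the transition state would be central does not hold: this is an early transition state.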